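Start with what is drawn. The imine partner is `[H]/[N:5]=[CH:8]\C(N)NN`: N5 carries one hydrogen and is doubly bonded to C8, which carries one hydrogen and is joined to a carbon bearing an amino group and a hydrazine group. The other partner is methanol, `C[OH:3]`, with O3 holding a methyl group and H3. In the product, `CONCC(N)NN`, the methoxy oxygen sits on nitrogen and the hydrogen sits on carbon. Written with labels, the step is `[H]/[N:5]=[CH:8]\C(N)NN.C[OH:3]>>C[O:3][NH:5][CH2:8]C(N)NN`. Two bonds form, C8-H3 and N5-O3. One bond breaks, O3-H3. C8-N5 drops to a single bond. The four reacting atoms O3, H3, C8 and N5 make a ring of four atoms at the transition state.

What would one expect from the drawing alone? The forecaster reasoned that a four-centre addition of an alcohol with nothing to catalyse it should already cost a lot. It argued that the polarity is reversed here, since the usual addition would put oxygen on the imine carbon and the hydrogen on nitrogen. The forecaster thought that oxygen would have to push its lone pair at a nitrogen with a lone pair of its own, and that C8 would be unwilling to accept the hydrogen. It reasoned that the neighbouring carbon with its nitrogen groups would make C8 still less willing, and that neither partner would offer a relay. The expected barrier was therefore very high. The forecaster judged the hydrogen transfer to be the mismatched part, so it expected N5-O3 to change before O3-H3. It pictured a late transition state with the hydrogen still on oxygen, and it expected a path in two stages, with the nitrogen-oxygen bond made and the hydrogen shifting afterwards.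

Now the computed path, from the reactant end onward. Two conventions apply: barriers are counted from the complex of the two partners; unless something else is named they are given in electronic energy, in the gas phase, at B3LYP-D3(BJ)/def2-SVP, and charges are IAO charges and bond orders are Wiberg bond orders in the IAO basis.

At the start of the stretch the things to look at are where H3 sits and how close O3 stands to N5: at 2% of the stretch of the path in which the bonds change the electronic energy at B3LYP-D3(BJ)/def2-SVP in the gas phase is 43.4 kcal/mol above the complex of the two partners, with C8-H3 at 1.73 Å (bond order 0.07), N5-O3 at 2.07 Å (0.12), O3-H3 at 0.97 Å (0.77).

Next comes the top of the path. Locating it, the transition state comes at 32% of the stretch of the path in which the bonds change. The climb to it comes out as a 78.6 kcal/mol barrier in electronic energy above the complex of the two partners at B3LYP-D3(BJ)/def2-SVP in the gas phase. A second functional on the same geometry returns an 85.1 kcal/mol barrier in electronic energy above the complex of the two partners at ωB97M-V/def2-TZVP//B3LYP-D3(BJ)/def2-SVP in the gas phase. On the height, the blind forecast of 55.0 kcal/mol for the barrier in electronic energy above the complex of the two partners at B3LYP-D3(BJ)/def2-SVP in the gas phase was 23.6 kcal/mol too low. The blind forecast that the transition state would be late does not hold: judged by how far the bond changes have come, the transition state is central.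

How do the three bonds stand relative to each other at the top? C8-H3 and N5-O3 are about equally far along at the transition state, and O3-H3 and C8-H3 are about equally far along at the transition state. The sequence along the path: the blind forecast that N5-O3 would change before O3-H3 along the path stays open: the calculation does not settle it.

Beyond the top, check again which atom holds H3 and what the distance from O3 to N5 is: at 49% of the stretch of the path in which the bonds change the electronic energy at B3LYP-D3(BJ)/def2-SVP in the gas phase is 70.8 kcal/mol above the complex of the two partners, with C8-H3 at 1.13 Å (bond order 0.79), N5-O3 at 1.99 Å (0.73), O3-H3 at 1.73 Å (0.11).

As for the shape of the whole path, the blind forecast that the path would run in two stages does not hold: the path runs in one stage.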